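`C[C@H:5]1[CH:3]=[C:9](c2ccc(Br)cc2)[CH2:4][C:1]1=[O:7]`

Start with what stands on the paper, since that much needs no trust in anyone. The carbonyl carbon C1 carries O7 and is bonded to C4 and to C5. C5 bears a methyl group and one hydrogen, and it is joined to C3. C3 carries a hydrogen and is doubly bonded to C9. C9 bears a bromophenyl group and is joined to C4, a methylene carbon that closes the way back to C1. The ring of this ketone has five members.

What has to change can be read from the reaction as drawn: `C[C@H:5]1[CH:3]=[C:9](c2ccc(Br)cc2)[CH2:4][C:1]1=[O:7]>>C/[CH:5]=[CH:3]\[C:9](c1ccc(Br)cc1)=[CH2:4].[C-:1]#[O+:7]`. As drawn, from left to right, this step is a cheletropic loss of carbon monoxide from a cyclic ketone to a diene. C5-C1 and C4-C1 break, and C1 departs with O7 as carbon monoxide. C5-C3 and C9-C4 rise to double bonds, C1-O7 rises to a triple bond, and C3-C9 drops to a single bond.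

What could anyone say from these structures alone, with no calculation at hand? The forecaster expected one concerted transition state with no intermediate on the way. The forecaster reasoned that two strong carbon-carbon bonds would have to loosen at once while the new conjugation would arrive only late. It thought the gain of carbon monoxide and a conjugated diene would help but would leave the step costly, and it guessed a figure for the barrier. The two breaking bonds should not be equivalent. The forecaster reasoned that the methyl group on C5 would make C5-C1 the weaker bond. It argued that cleavage there would place radical character on C5 and spread it through C3 onto C9, where the bromophenyl group would add stabilisation. Cleavage at C4 would put the aryl group at the centre of the allyl fragment, which would stabilise less. The forecaster concluded that C5-C1 would change before C4-C1 inside one elementary event. Finally, the forecaster judged that bond loss and conjugation gain would balance across the path, and it expected a central transition state.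

Each of these claims can be tested, but only once the terms are fixed. The level is B3LYP-D3(BJ)/def2-SVP in the gas phase and the energies are given in electronic energy, unless something else is named; a barrier is counted from the minimum at the reactant end of the path. By bond order is meant the Wiberg bond order in the IAO basis, by charge the IAO charge.

The place to begin is the pair of bonds at C1, near the start of the stretch in question. 3% into the stretch of the path in which the bonds change, the electronic energy at B3LYP-D3(BJ)/def2-SVP in the gas phase stands at 19.1 kcal/mol above the minimum at the reactant end of the path; C5-C1 is 1.63 Å long (bond order 0.89), C4-C1 is 1.62 Å long (0.90).

Does anything interrupt the path on its way, an intermediate between the two ends? The blind forecast that the path would run in one stage holds: the path has a single stage.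

How high, then, is the one climb? The calculation finds a barrier in electronic energy above the minimum at the reactant end of the path at B3LYP-D3(BJ)/def2-SVP in the gas phase that comes to 57.9 kcal/mol. Right beside it stands a barrier in electronic energy above the minimum at the reactant end of the path at ωB97M-V/def2-TZVP//B3LYP-D3(BJ)/def2-SVP in the gas phase that comes to 60.2 kcal/mol. As to the height, the blind forecast of 46.0 kcal/mol for the barrier in electronic energy above the minimum at the reactant end of the path at B3LYP-D3(BJ)/def2-SVP in the gas phase was 11.9 kcal/mol too low.

A height alone says nothing about where the top lies, so that comes next. Where on the stretch is it? The transition state comes at 54% of the stretch of the path in which the bonds change. And what do the two bonds to C1 look like at that spot? 54% into the stretch of the path in which the bonds change, the electronic energy at B3LYP-D3(BJ)/def2-SVP in the gas phase stands at 57.9 kcal/mol above the minimum at the reactant end of the path; C5-C1 is 2.13 Å long (bond order 0.38), C4-C1 is 2.16 Å long (0.39). C4-C1 and C5-C1 are about equally far along at the transition state. The blind forecast that the transition state would be central holds: judged by how far the bond changes have come, the transition state is central.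

One point on a path is still only one point, and a sceptic wants the whole course of each bond. When does each of the two reach the midpoint of its change? C5-C1 reaches half of its change at 48% of the stretch of the path in which the bonds change, and C4-C1 reaches half of its change at 47% of that stretch. On the sequence of the two, the blind forecast that C5-C1 would change before C4-C1 along the path does not hold: along the path C4-C1 and C5-C1 change together.

There remains the far side of the top. What has become of the same two bonds at a point beyond it, and how much energy is still in the system there? 74% into the stretch of the path in which the bonds change, the electronic energy at B3LYP-D3(BJ)/def2-SVP in the gas phase stands at 52.6 kcal/mol above the minimum at the reactant end of the path; C5-C1 is 2.34 Å long (bond order 0.17), C4-C1 is 2.37 Å long (0.17). At 74% of that stretch the path is not yet at its end: the energy there lies 22.7 kcal/mol above the minimum at the product end of the path. The step comes with a reaction energy in electronic energy between the minima at the two ends of the path at B3LYP-D3(BJ)/def2-SVP in the gas phase that comes to 29.9 kcal/mol. For steps of this kind the more reliable ωB97M-V/def2-TZVP puts the reaction energy about 4 kcal/mol lower than B3LYP-D3(BJ)/def2-SVP does, which would make it about +26 kcal/mol for this step.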